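What has to be known at the outset is which atoms make up the ring in which the bonds change, and the reaction as drawn names them: `[N-:2]=[N+:4]=[O:3].CC(C)(C)O[C:6]1=[CH:8]CCC1>>CC(C)(C)O[C@@:6]12CCC[C@@H:8]1[N:2]=[N:4][O:3]2`. Two bonds form, O3-C6 and N2-C8. O3 and N2 are the two ends of the three-atom chain, with N4 in its middle. C6 and C8 are the two carbons of the double bond in the five-membered carbon ring, and C6 carries the tert-butoxy group. C6-C8 drops to a single bond, and O3-N4 drops to a single bond. At the saddle point the reacting atoms form a ring of five atoms: O3, N4, N2, C8 and C6. As drawn, from left to right, this step is a 1,3-dipolar cycloaddition of nitrous oxide to an alkene.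

A sceptic asks next where any barrier for this step comes from. The saddle point and the minima on both sides were optimised at B3LYP-D3(BJ)/def2-SVP, in the gas phase. Two other levels are single points on those geometries: B3LYP-D3(BJ)/6-31G(d) and M06-2X/6-311+G(d,p). What does each change of level do to the barrier, and by how much? Does the sign of the change stay the same from one level to the other? And how far from zero does the reaction energy stand at each level? Each of these wants a number.

Unless the sentence names something else, read every energy as electronic energy at B3LYP-D3(BJ)/def2-SVP in the gas phase and every barrier as measured from the separated molecules. Take the change of basis set alone to begin with: in electronic energy in the gas phase, the change from B3LYP-D3(BJ)/def2-SVP to B3LYP-D3(BJ)/6-31G(d)//B3LYP-D3(BJ)/def2-SVP lowers the barrier, counted from the separated molecules, by 2.1 kcal/mol. The second single point brings a different functional with a different basis set, and there in electronic energy in the gas phase, the change from B3LYP-D3(BJ)/def2-SVP to M06-2X/6-311+G(d,p)//B3LYP-D3(BJ)/def2-SVP raises the barrier, counted from the separated molecules, by 5.0 kcal/mol.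

Those are differences. How high is the barrier itself at each of the three levels, beginning from the geometry's own? With the saddle point and the minima on both sides kept as optimised at B3LYP-D3(BJ)/def2-SVP, the barrier in electronic energy above the separated molecules in the gas phase comes to 18.4 kcal/mol at B3LYP-D3(BJ)/def2-SVP, 16.3 kcal/mol at B3LYP-D3(BJ)/6-31G(d) and 23.4 kcal/mol at M06-2X/6-311+G(d,p).

The remaining question concerns the ends of the path: the separate molecules on one side, and on the other the bicyclic product, with C6 and C8 shared by both rings. The calculation assigns the step a reaction energy of -13.5 kcal/mol at B3LYP-D3(BJ)/def2-SVP in the gas phase, in electronic energy, between the separate, relaxed molecules of the two sides. For the same two ends, the next single point brings a reaction energy of -17.8 kcal/mol at B3LYP-D3(BJ)/6-31G(d)//B3LYP-D3(BJ)/def2-SVP in the gas phase, in electronic energy, between the separate, relaxed molecules of the two sides. The remaining single point brings a reaction energy of -20.3 kcal/mol at M06-2X/6-311+G(d,p)//B3LYP-D3(BJ)/def2-SVP in the gas phase, in electronic energy, between the separate, relaxed molecules of the two sides.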